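Which bonds have to be made and broken in `C1COC(/[C:9](=[CH:3]\COC[CH:2]=[CH2:6])[CH:1]=[CH2:7])O1>>C1COC([C:9]2=[CH:1][CH2:7][CH2:6][C@H:2]3COC[C@H:3]32)O1`, and how high is the barrier of this step?

The step drawn here, read from left to right, is an intramolecular Diels-Alder reaction.

Two new bonds have to be made, C3-C2 and C7-C6. Nothing breaks outright: C3-C9 drops to a single bond, C1-C7 drops to a single bond, C2-C6 drops to a single bond, and C9-C1 rises to a double bond.

Now look at what carries those atoms in the reactant. It is one open chain with a dioxolane ring attached, and the chain holds both reacting parts. C3, C9, C1 and C7 make up the diene: the double bonds C3-C9 and C1-C7, joined through the single bond C9-C1. C7 is a methylene end, C1 bears one hydrogen, and C3 bears one hydrogen and a methylene group. C9 bears no hydrogen; its substituent is the dioxolane ring, attached through the ring carbon between the two oxygens. On the C3-C9 double bond, that ring and the methylene group on C3 stand on one side, and C1 stands on the other. The remaining double bond, C2-C6, is a vinyl group: C6 is a methylene end and C2 bears one hydrogen. A three-atom tether links C3 to C2: methylene, ether oxygen, methylene.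

The product has two new rings. A six-membered carbon ring runs through C9, C1, C7, C6, C2 and C3, with its one double bond between C9 and C1. The tether closes a five-membered ring holding one oxygen, fused to the carbon ring along C3-C2. C2 and C3 are now stereocentres, each bearing one hydrogen; C6 and C7 are methylene groups; C9 still bears the dioxolane ring.

Counted from the reactant at its lowest located minimum: electronic energies, gas phase, geometries from B3LYP-D3(BJ)/def2-SVP throughout.

19.9 kcal/mol at B3LYP-D3(BJ)/def2-SVP, 21.6 kcal/mol at B3LYP-D3(BJ)/def2-TZVP: this step's barrier moves by +1.7 kcal/mol between the two.

Over 329 steps of the class, computed alike, that change has a median of +2.9 kcal/mol; its middle eight tenths run from +1.6 kcal/mol to +4.2 kcal/mol: this step lies inside that span.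

In eight of ten or more of these steps the class's median, added to the barrier at B3LYP-D3(BJ)/def2-SVP, gave the barrier at B3LYP-D3(BJ)/def2-TZVP to within 1.3 kcal/mol: on a next step of the class computed alike allow for that much.

On this step itself 19.9 kcal/mol with the median added gives 22.8 kcal/mol, 1.2 kcal/mol from the 21.6 kcal/mol at B3LYP-D3(BJ)/def2-TZVP: within that allowance.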